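The question is how high the barrier of the step `CC(=O)c1ccc([C:1](/[CH:6]=[CH:2]\[CH:5]=[CH2:3])=[O:4])cc1>>CC(=O)c1ccc([C:1]2=[CH:6][CH:2]=[CH:5][CH2:3][O:4]2)cc1` lies, how long the new bond is at the transition state, and what that transition state looks like.

The forecaster could see the two structures, the bonds that change, the level, the medium and what was asked; it could see no number of the calculation. In the reactant, C1 bears the aryl ring and is double-bonded to O4. The aryl ring carries an acetyl group para to C1. From C1 the chain runs through C6, C2 and C5 to the methylene carbon C3, with double bonds at C2-C6 and C3-C5. In the drawn step C3-O4 forms. C1-O4, C2-C6 and C3-C5 drop to single bonds, while C6-C1 and C5-C2 rise to double bonds. The product has a six-membered ring holding one oxygen.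

As drawn, from left to right, this step is a 6 pi electrocyclic ring closure.

The forecaster expected the main cost to lie in coiling the chain into the closing arrangement. It also expected a cost from the conjugation lost between the carbonyl group and the aryl ring. The forecaster reasoned that the para-acetyl group should make C1 electron poor and the oxygen less nucleophilic, which would add to the barrier. For C3-O4 the forecaster pictured a partial bond at the transition state, and it judged that the shorter covalent reach of oxygen should pull that distance in. The forecaster reasoned that the new bond should still be far from its final length at that point. It expected the shift of the double bonds to be only partly advanced. The forecaster concluded that the transition state would be central.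

Here the level is M06-2X/def2-TZVP//B3LYP-D3(BJ)/def2-SVP in the gas phase, energies are told in electronic energy and a barrier is measured from the minimum at the reactant end of the path, save where something else is named. For this closure the calculation gives a barrier that comes to 17.3 kcal/mol in electronic energy above the minimum at the reactant end of the path at M06-2X/def2-TZVP//B3LYP-D3(BJ)/def2-SVP in the gas phase. The blind forecast of 23.5 kcal/mol for the barrier in electronic energy above the minimum at the reactant end of the path at M06-2X/def2-TZVP//B3LYP-D3(BJ)/def2-SVP in the gas phase came out 6.2 kcal/mol too high. Over the step as a whole, the computed energies come to a reaction energy that comes to -10.5 kcal/mol in electronic energy between the minima at the two ends of the path at M06-2X/def2-TZVP//B3LYP-D3(BJ)/def2-SVP in the gas phase. The path has a single stage.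

Now the geometry. The closed ring has a C3-O4 distance of 1.43 Å at the product end of the path. The optimised saddle point has a C3-O4 distance of 1.98 Å at the transition state. On this distance, the forecast of 2.05 Å for C3-O4 came out 0.07 Å too long, which counts as a hit.

Next come the electrons. By bond order is meant the Wiberg bond order in the IAO basis, by charge the IAO charge, at B3LYP-D3(BJ)/def2-SVP. The two reacting ends carry C3 with a charge of -0.24 e at the reactant end of the path and O4 with a charge of -0.42 e. At the saddle point they carry C3 with a charge of -0.10 e at the transition state and O4 with a charge of -0.39 e.

How far have the bonds come? C3-O4 has covered 37% of the way to its product bond order. The two carbon-oxygen bonds at O4 stand at C3-O4 with a bond order of 0.38 and C1-O4 with a bond order of 1.50. The pair bound for double bonds has C6-C1 with a bond order of 1.26 and C5-C2 with a bond order of 1.40. The pair bound for single bonds has C2-C6 with a bond order of 1.44 and C3-C5 with a bond order of 1.44. For the look of the saddle point as a whole, the blind forecast that the transition state would be central does not hold: this is an early transition state.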